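`FC(F)(F)[C:7]#[N+:6][O-:4].COC[CH:8]=[CH2:2]>>COC[C@@H:8]1[O:4][N:6]=[C:7](C(F)(F)F)[CH2:2]1`

`CC(C)[C:7]#[N+:6][O-:4].COC[CH:8]=[CH2:2]>>COC[C@H:8]1[O:4][N:6]=[C:7](C(C)C)[CH2:2]1`

The two reactions drawn here belong to one class: read from left to right, each is a 1,3-dipolar cycloaddition of a nitrile oxide to an alkene.

Both the trifluoromethyl member and the isopropyl member start from the same alkene, allyl methyl ether: C2 is its methylene end, and C8, the other alkene carbon, carries the methoxymethyl side chain. The other partner in each is a nitrile oxide, a chain of three atoms with C7 triple-bonded to N6 and N6 bonded to O4, a formal plus charge on N6 and a formal minus charge on O4. Two new bonds form in each reaction: C7-C2 and O4-C8. The C2-C8 double bond drops to a single bond, and the C7-N6 triple bond drops to a double bond. No bond breaks as drawn.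

The one group that is changed is the substituent on C7: trifluoromethyl in the trifluoromethyl member, isopropyl in the isopropyl member. It sits directly on a reacting atom, the carbon that gains the new bond to C2. Each product is an isoxazoline, a ring of five atoms running O4, N6, C7, C2, C8, with a double bond between N6 and C7. The changed group stays on C7, C2 is the ring methylene, and the methoxymethyl side chain stays on C8, the ring carbon bonded to O4.

A barrier means, for both members, the height above the separated molecules; at 1.0 kcal/mol or less a gap counts as too close to call; both levels are asked on one set of geometries, optimised at B3LYP-D3(BJ)/def2-SVP; the kind of energy and the medium stay the same throughout: electronic energy, in the gas phase.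

The trifluoromethyl member's barrier stands at 12.9 kcal/mol and the isopropyl member's at 15.6 kcal/mol at M06-2X/def2-TZVP; the trifluoromethyl member's is the lower by 2.7 kcal/mol.

At ωB97M-V/def2-TZVP the calculation gives 10.7 kcal/mol for the trifluoromethyl member and 12.7 kcal/mol for the isopropyl member: the trifluoromethyl member has the lower one, by 2.0 kcal/mol.

The barriers move by -2.2 kcal/mol for the trifluoromethyl member and by -2.9 kcal/mol for the isopropyl member between M06-2X/def2-TZVP and ωB97M-V/def2-TZVP: the gap (the isopropyl member's barrier less the trifluoromethyl member's) goes from +2.7 kcal/mol to +2.0 kcal/mol and so moves by 0.7 kcal/mol.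

Among 865 counted pairs that 961 reactions of the class form, a single barrier moves by a median of 3.1 kcal/mol, the gap of a pair by a median of 0.2 kcal/mol, signs left aside; eight of ten gaps keep within 0.6 kcal/mol; counted over the 479 pairs whose gap is called at M06-2X/def2-TZVP: the same order at ωB97M-V/def2-TZVP in 462, the other order in none, too close to call in 17; this pair is among those counted.

Should a further pair of this class come up, the gap at ωB97M-V/def2-TZVP is estimated as the gap at M06-2X/def2-TZVP, plus or minus 0.6 kcal/mol in eight cases of ten; against a gap's 0.2 kcal/mol, a barrier's own median move is 3.1 kcal/mol: twice as much or more; the 0.6 kcal/mol comes from the spread of the gaps' moves and holds nothing of the error of either level.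

This pair's own move of the gap, 0.7 kcal/mol, lies beyond the 0.6 kcal/mol of eight in ten; the order of the two holds, with the trifluoromethyl member the lower at M06-2X/def2-TZVP as at ωB97M-V/def2-TZVP.

How often such an estimate holds was counted on some computed cases of the class; for further cases it may hold less often.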